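Which bonds change in this step, and what barrier does it have in the calculation?

Start with what the drawing shows: `CC(C)/[CH:8]=[S+:6]/[O-:9].Fc1c(F)c(F)c([CH:3]=[CH2:4])c(F)c1F>>CC(C)[C@H:8]1[S:6][O:9][C@H:3](c2c(F)c(F)c(F)c(F)c2F)[CH2:4]1`. On the left, C8 carries one hydrogen and an isopropyl group. C3 carries one hydrogen and a benzene ring with five fluorine atoms on it, and C4 is a methylene end with two hydrogens and no other group.

The step drawn here, read from left to right, is a 1,3-dipolar cycloaddition of a sulfine (a thiocarbonyl oxide) to an alkene.

Take the sulfine first. Its reacting atoms run in a chain, C8, S6, O9. C8 is double-bonded to S6, S6 carries the formal positive charge, and O9, joined to S6 by a single line, carries the formal negative charge. As drawn, the isopropyl group and O9 stand on opposite sides of the C8-S6 double bond. The alkene brings C3 and C4, joined by a double bond, with the fluorinated ring on C3.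

Now pair the ends of the two molecules. C8 meets C4, and the new bond C8-C4 forms. O9 meets C3, and the new bond O9-C3 forms. C8-S6 drops to a single bond, and C4-C3 drops to a single bond.

What is new in the product is a ring of five atoms with sulfur and oxygen side by side and no formal charges. C8 now bears the isopropyl group in that ring and C3 the fluorinated ring, each carbon a stereocentre, with C4 as the methylene between them.

The geometries come from B3LYP-D3(BJ)/def2-SVP; the barriers, electronic energies in the gas phase, count from the separated molecules. 14.1 kcal/mol at B3LYP/def2-SVP, 4.6 kcal/mol at B3LYP-D3(BJ)/def2-SVP: this step's barrier moves by -9.5 kcal/mol between the two. Its class, 423 steps computed alike, has a median of -10.3 kcal/mol for that change, with eight of ten from -12.4 kcal/mol to -8.1 kcal/mol: this step lies inside that span. A next step of this class computed alike: its barrier at B3LYP/def2-SVP plus the class's median, give or take 2.2 kcal/mol, is what to expect at B3LYP-D3(BJ)/def2-SVP: it held in eight of ten or more of these steps. For this step the sum is 3.8 kcal/mol and the barrier at B3LYP-D3(BJ)/def2-SVP 4.6 kcal/mol: 0.8 kcal/mol apart, within the allowance. The def2-SVP basis is too small for the bonds of oxidised sulfur. This step's barrier is better taken from ωB97M-V/def2-TZVP, which on the same geometries gives 16.7 kcal/mol.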